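In `O=[C:5]=[C:2](Cl)Cl.C1COC([C:9]#[CH:1])O1>>O=[C:5]1[C:2](Cl)(Cl)[CH:1]=[C:9]1C1OCCO1`, two bonds have to form, C2-C1 and C5-C9. C2-C5, a double bond in the ketene, drops to a single bond, and C9-C1, a triple bond as drawn, ends as the double bond of the new ring. As drawn, from left to right, this step is a [2+2] cycloaddition of a ketene with an alkyne to a cyclobutenone. Partner A is `O=[C:5]=[C:2](Cl)Cl`, which bears C2 and C5, and partner B is `[CH:1]#[C:9]C1OCCO1`, which bears C1 and C9. C2 carries two chlorine atoms, and C5 carries the oxygen atom that stays doubly bonded to it in the product. C9 carries a five-membered ring with two oxygen atoms, joined through the carbon between them, and C1 carries a hydrogen atom. The product holds a four-membered ring of carbon atoms. The drawing pairs the carbonyl carbon with the substituted alkyne carbon, and the dichlorinated carbon with the terminal one. Several matters stay open. Do the two new bonds grow at one pace, or does one of them come first? Which partner gives electrons to the other? How high is the barrier, and where does the step end?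

How long are the forming bonds at the saddle point? The optimised structure has lengths of 2.92 Å for C2-C1 and 1.78 Å for C5-C9 at the transition state. At the other end, the ring carries C2-C1 at 1.51 Å at the product end of the path and C5-C9 at 1.50 Å. The bond orders are of Wiberg's kind, in the IAO basis and the charges are IAO charges, at B3LYP-D3(BJ)/def2-SVP. In these terms, the saddle point has a C5-C9 bond order of 0.49 at the transition state and a C2-C1 bond order of 0.12. The two drawn multiple bonds carry a C2-C5 bond order of 1.43 and a C9-C1 bond order of 2.39. How far has each new bond come? C5-C9 has made 49% of its change in bond order, and C2-C1 has made 12% of its change in bond order. C5-C9 is further along than C2-C1 at the transition state. Where between the two ends does the structure lie? On average the two forming bonds stand at 30% of their change in bond order at the transition state, and the saddle point is early.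

Which partner gives electrons? Partner B has given up 0.24 e of charge at the transition state, and partner A has taken up 0.24 e of charge at the transition state. On partner B, the terminal carbon shows C1 with a charge of -0.21 e at the reactant end of the path, then C1 with a charge of -0.09 e at the transition state. On partner A, the carbonyl carbon shows C5 with a charge of 0.43 e at the reactant end of the path, then C5 with a charge of 0.33 e at the transition state.

The energies come next. Here the level is ωB97M-V/def2-TZVP//B3LYP-D3(BJ)/def2-SVP in the gas phase, energies are told in electronic energy and a barrier is measured from the complex of the two partners, save where something else is named. How high is the climb to the saddle point? The calculation puts it at a 23.0 kcal/mol barrier in electronic energy above the complex of the two partners at ωB97M-V/def2-TZVP//B3LYP-D3(BJ)/def2-SVP in the gas phase. Level after level on the same structures (the saddle point and the minima on both sides, from B3LYP-D3(BJ)/def2-SVP), the barrier in electronic energy above the complex of the two partners in the gas phase reads 18.5 kcal/mol at B3LYP-D3(BJ)/def2-SVP, 16.0 kcal/mol at B3LYP-D3(BJ)/6-31G(d), 15.6 kcal/mol at PBE0-D3(BJ)/def2-TZVP, 22.6 kcal/mol at ωB97X-D/def2-TZVP and 23.0 kcal/mol at ωB97M-V/def2-TZVP. What does a continuum medium do to the climb? The barrier, counted from the complex of the two partners, falls by 4.3 kcal/mol on the way from the gas phase into the SMD (solvation model based on density) continuum model of acetonitrile, at B3LYP-D3(BJ)/def2-SVP, in electronic energy. Where does the step end? The path closes at a -51.5 kcal/mol reaction energy in electronic energy between the minima at the two ends of the path at ωB97M-V/def2-TZVP//B3LYP-D3(BJ)/def2-SVP in the gas phase.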